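Take the reaction `C1CC([C:7]#[N+:1][S-:4])C1.CC(C)(C)[C:9]#[CH:6]>>CC(C)(C)[c:9]1[s:4][n:1][c:7](C2CCC2)[cH:6]1` and read the reacting atoms off it, group by group. On the left you see a chain of three atoms: C7, N1 and S4. The substituent on C7 is a cyclobutyl group. Its ring has four carbons. C7 is triple-bonded to N1, N1 bears the formal plus charge, and S4 at the end of the chain bears the formal minus charge, so you are looking at a nitrile sulfide.

And its partner? A terminal alkyne. C9 carries a tert-butyl group, and C6 carries one hydrogen. The two ends of that triple bond are different, so you can tell them apart in the product.

Where does each end go? Read the right-hand side: C6 is joined to C7, and C9 is joined to S4. So C7-C6 is a new bond, S4-C9 is a new bond, and both form in the same step. The product as drawn holds a five-membered ring of three carbons, one nitrogen and one sulfur.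

What becomes of the substituents? The tert-butyl group sits on the ring carbon bonded to sulfur, the cyclobutyl group sits on the ring carbon bonded to nitrogen, and the one ring hydrogen sits on the carbon between them. No hydrogen moves and no atom leaves: every atom of both reactants stands in the product.

How high is the barrier to all this? Each number in a solvent rests on single points at the gas-phase geometries, in electronic energy at B3LYP-D3(BJ)/def2-SVP, and is set against the gas phase; the barrier is counted from the complex of the two partners; up to 0.5 kcal/mol counts as about the same. The calculation gives this step a barrier of 13.3 kcal/mol in the gas phase. In the conductor-like model acetonitrile raises the barrier by 1.5 kcal/mol and toluene raises it by 0.7 kcal/mol. In SMD acetonitrile raises the barrier by 1.7 kcal/mol and toluene raises it by 0.9 kcal/mol. Which of the two continuum models is used, the conductor-like one or SMD, moves the barrier by no more than 0.5 kcal/mol for either solvent. By charge is meant the IAO charge. The labelled atoms are C7, N1 and S4 of the nitrile sulfide and C6 and C9 of the alkyne; at them C7-C6 forms, S4-C9 forms, and C7-N1 and C6-C9, triple as drawn on the left, drop in bond order. The labelled atoms bear about as much charge, whatever its sign, at the transition state as at the reactant end of the path. Of every 100 steps computed alike whose labelled atoms bear about as much charge, signs aside, at the transition state, acetonitrile in the conductor-like model lowers the barrier in 47, leaves it about the same in 35 and raises it in 18: this step is one of the 18 with the higher barrier; in SMD acetonitrile raises this step's barrier.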